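`FC(F)(F)O[C:5](/[CH:4]=[CH:9]/CCCC[CH:2]=[CH2:6])=[CH2:8]`

What does this open-chain triene become when its ends meet, and which bonds are new on the product side?

Start at the drawing, where a trifluoromethoxy group sits on C5: `FC(F)(F)O[C:5](/[CH:4]=[CH:9]/CCCC[CH:2]=[CH2:6])=[CH2:8]>>FC(F)(F)O[C:5]1=[CH:4][C@H:9]2CCCC[C@@H:2]2[CH2:6][CH2:8]1`.

As drawn, from left to right, this step is an intramolecular Diels-Alder reaction.

On the left stands a single open chain whose three carbon-carbon double bonds are C5-C8, C4-C9 and C2-C6. The carbons C8, C5, C4 and C9 make up the diene, and C2-C6 is a terminal alkene. At the outer ends of these two units, C8 and C6 are both methylene carbons. C9 and C2 each bear one hydrogen, and a tether of four methylene groups links them.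

On the right stands a single molecule again, now bicyclic, with two six-membered rings sharing one carbon-carbon bond. One ring consists of C5, C4, C9, C2, C6 and C8, and the other is closed by the tether.

Two bonds are new. C9-C2 forms between the carbons at the ends of the tether, and it is the bond the rings share. C8-C6 forms between the two methylene carbons.

No connection between atoms breaks; the change among the old bonds lies in their drawn order. C9-C4 drops to a single bond, as do C5-C8 and C2-C6. C4-C5 rises to a double bond, the one double bond of the product. C9 and C2 are drawn as stereocentres on the product side, each still bearing its hydrogen.

The class is one in which one molecule becomes another; the two reaction energies told here are taken between the reactant and the product, each at its lowest located minimum, as the product side's energy less the reactant side's; the level is B3LYP-D3(BJ)/def2-SVP in the gas phase, for geometries and harmonic frequencies too; each species counts as an ideal gas at 1 atm, 298.15 K.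

This step's reaction energy: -43.3 kcal/mol in electronic energy, -34.2 kcal/mol in free energy; the correction is +9.1 kcal/mol.

Zero-point energy and thermal enthalpy give +2.7 kcal/mol of the correction, the entropy term +6.4 kcal/mol.

Across all classes, over 14,077 computed steps in which one molecule becomes another (none larger than 26 non-hydrogen atoms), the corrections centre on a median of 0.0 kcal/mol, with four in five between -1.7 kcal/mol and +2.8 kcal/mol; where no class is known, nothing is added to the electronic reaction energy; keep a margin of 2.8 kcal/mol.

In this class by itself 360 steps are counted: a median correction of +7.5 kcal/mol, with four in five from +6.3 kcal/mol to +9.1 kcal/mol; this step's own correction lies at the upper end of that range.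

For a further step of the class: add 7.5 kcal/mol to its electronic reaction energy to obtain the one in free energy; margin 1.6 kcal/mol (how far that range reaches from its median); the margins told here describe the correction's spread, not the reaction energy's accuracy.

Worked on this step, the rule by the count of molecules keeps -43.3 kcal/mol; computed: -34.2 kcal/mol; 9.1 kcal/mol apart, outside the count's margin of 2.8 kcal/mol.

The class's rule on this step: -43.3 kcal/mol plus 7.5 kcal/mol gives -35.8 kcal/mol, 1.6 kcal/mol from the computed -34.2 kcal/mol, inside the class's margin of 1.6 kcal/mol; on this step the class's rule is the closer of the two.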